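Take `[CH2:6]=[CH:2]C` and `CCC=O`. In the alkene, C2 carries a methyl group and C6 is the bare methylene carbon of the double bond. The aldehyde, labelled as `C[CH2:3][CH:5]=[O:7]`, has the oxygen O7 and the hydrogen H5 on C5, and the methylene carbon C3 next to it. Labelled again as `O=C[CH2:3][CH3:11]`, the same molecule shows H3 on C3 and H11 on the methyl carbon C11.

Which bonds can change? Channel 3 is drawn as `C[CH:2]=[CH2:6].C[CH2:3][CH:5]=O>>C[C@@H:2]([CH2:6][CH:5]=O)[CH2:3]C`. C3-C2 and C5-C6 form, C3-C5 breaks and C2-C6 drops to a single bond. The reacting atoms form a ring of four atoms at the transition state.

Channel 2 is drawn as `C[CH:2]=[CH2:6].O=C[CH2:3][CH3:11]>>O=C[CH:3]=[CH2:11].C[CH2:2][CH3:6]`. C2-H3 and C6-H11 form, H3-C3 and H11-C11 break, C3-C11 rises to a double bond and C2-C6 drops to a single bond. Here the reacting atoms form a ring of six atoms at the transition state.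

Channel 1 is drawn as `C[CH:2]=[CH2:6].C[CH2:3][CH:5]=[O:7]>>[O+:7]#[C-:5].C[CH2:2][CH2:6][CH2:3]C`. H5-C2 and C3-C6 form, C5-H5 and C3-C5 break, and C2-C6 drops to a single bond. C5 and O7 leave as `[C-]#[O+]`. Five of the six named atoms form a ring at the transition state, and a bond that changes lies outside it.

What might one expect from these drawings? From the structures the forecaster expected that channel 2 would have the lowest barrier. It reasoned that hydrogen atoms would move through low barriers and that the cyclic arrangement would suit a group transfer. It thought the carbonyl group would weaken the bond at C3. It expected conjugation in the product to help.

The forecaster reasoned that channel 1 would come in the middle. It thought that a migrating alkyl carbon and a compact ring would count against this channel. It thought that the hydrogen transfer and the very stable departing carbon monoxide would count for it.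

The forecaster expected that channel 3 would have the highest barrier. It reasoned that two heavy atoms would have to move at once with no hydrogen to help. It argued that this arrangement would be the least favourable and that the product would have no special stabilisation.

How high are the barriers? In what follows, the level is B3LYP-D3/TZVP in the gas phase and the energies are given in electronic energy, unless something else is named; a barrier is counted from the separate reactants, each as the data set optimised it on its own. The energies are the RGD1 data set's own, at B3LYP-D3/TZVP; the set assigned each saddle point to its reaction with a trained classifier and reports no path followed from any of them at a DFT level; bond orders and charges are ours, at B3LYP-D3(BJ)/def2-SVP on the data set's geometries. On the three barriers: the blind forecast that the barriers would rise in the order channel 2, channel 1 and channel 3 does not hold: in rising order of the barrier in electronic energy at B3LYP-D3/TZVP in the gas phase (above the separate reactants, each as the data set optimised it on its own): channel 2, 41.7 kcal/mol; channel 3, 66.6 kcal/mol; channel 1, 76.3 kcal/mol.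

How far apart do they stand? The barrier in electronic energy at B3LYP-D3/TZVP in the gas phase (above the separate reactants, each as the data set optimised it on its own) of channel 3 lies 24.9 kcal/mol above that of channel 2. The barrier in electronic energy at B3LYP-D3/TZVP in the gas phase (above the separate reactants, each as the data set optimised it on its own) of channel 2 lies 34.6 kcal/mol below that of channel 1. No winner is named among these channels: the data set holds further channels from this reactant that are not told here.

What do the saddle points look like? For these pictures, by bond order is meant the Wiberg bond order in the IAO basis, at B3LYP-D3(BJ)/def2-SVP on the data set's geometries.

In channel 2, take H3: C2-H3 stands at 60% of its change in bond order at the transition state of channel 2, and H3-C3 stands at 65% of its change in bond order. At the transition state of channel 2, H3-C3 and C2-H3 are about equally far along. Now H11: C6-H11 stands at 35% of its change in bond order at the transition state of channel 2, and H11-C11 stands at 35% of its change in bond order. At the transition state of channel 2, C2-H3 is further along than C6-H11.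

In channel 1, take H5: H5-C2 stands at 62% of its change in bond order at the transition state of channel 1, and C5-H5 stands at 66% of its change in bond order. At the transition state of channel 1, C5-H5 and H5-C2 are about equally far along. Now the carbon skeleton: C3-C6 stands at 40% of its change in bond order at the transition state of channel 1, and C3-C5 stands at 52% of its change in bond order. At the transition state of channel 1, H5-C2 is further along than C3-C6.

In channel 3, take the two new carbon-carbon bonds: C3-C2 stands at 25% of its change in bond order at the transition state of channel 3, and C5-C6 stands at 71% of its change in bond order. At the transition state of channel 3, C3-C2 is less advanced than C5-C6. Now the bond that breaks: C3-C5 stands at 46% of its change in bond order at the transition state of channel 3. C5-C6 is further along than C3-C5 at the transition state of channel 3.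

How do the three saddle points compare? On average the four forming and breaking bonds stand at 55% of their change in bond order at the transition state of channel 1; on average the four forming and breaking bonds stand at 49% of their change in bond order at the transition state of channel 2; and on average the three forming and breaking bonds stand at 48% of their change in bond order at the transition state of channel 3. In rising order of the synchronicity at the transition state: channel 3, 0.75; channel 2, 0.81; channel 1, 0.89. The transition state is central in all three channels.

Now the reaction energies. In rising order of the reaction energy in electronic energy at B3LYP-D3/TZVP in the gas phase (between the molecules of the two sides, each as the data set optimised it on its own): channel 3, -20.3 kcal/mol; channel 1, -17.7 kcal/mol; channel 2, -1.4 kcal/mol. Does the reaction energy go along with the barrier here?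

Among the three channels, in two of the three pairs that differ in both, the lower barrier in electronic energy at B3LYP-D3/TZVP in the gas phase goes with the higher reaction energy, in the other one with the lower: the two do not go one way together.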